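`CO[C:1]1=[C:5](OC(C)=O)[C@@H:7]2CC[C@H:9]1[C:4]2=[O:8]>>CO[C:1]1=[CH:9]CC[CH:7]=[C:5]1OC(C)=O.[C-:4]#[O+:8]`

`CO[C:1]1=[C:5](C=O)[C@H:7]2CC[C@@H:9]1[C:4]2=[O:8]>>CO[C:1]1=[CH:9]CC[CH:7]=[C:5]1C=O.[C-:4]#[O+:8]`

One class holds both reactions shown: taken from left to right as drawn, either one is a cheletropic loss of carbon monoxide from a cyclic ketone to a diene.

The acetoxy member and the formyl member share one frame on the left-hand side: a six-membered carbon ring spanned by a one-carbon ketone bridge, with a methoxy group on the ring double bond. In both, C4 bears O8 as the bridging carbonyl and is bonded to the bridgehead carbons C7 and C9, and C1 and C5 are the two carbons of the ring double bond. The right-hand side of each reaction holds two molecules: carbon monoxide, made of C4 and O8, and a ring diene. C7-C4 and C9-C4 are gone. C7-C5 rises to a double bond, as does C1-C9, and C5-C1 drops to a single bond. C4-O8, a double bond on the left-hand side, is a triple bond on the right-hand side. The one group that is changed stands on C5: the acetoxy group, bonded through its oxygen, in the acetoxy member, and the formyl group, bonded through its carbon, in the formyl member. On both sides of each reaction it sits on an atom whose bonds change, and that atom is bonded to C7, one end of a breaking bond.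

Which member has the lower, that is the more negative, reaction energy is said only for differences above 1.0 kcal/mol; for both members the reaction energy is taken between the separate, relaxed molecules of the two sides, right-hand side less left-hand side; the four numbers rest on the structures optimised at B3LYP-D3(BJ)/def2-SVP, on which the harmonic frequencies are computed at the same level; the reaction energies compared come from the single level B3LYP-D3(BJ)/def2-SVP, for the gas phase; the conditions behind a free energy are an ideal gas at 1 atm for each molecule, and 298.15 K; where one molecule becomes two, vibration is traded for the free motion of a further molecule, and the entropy so gained puts the reaction energy in free energy below the electronic one.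

The acetoxy member has a reaction energy of 8.4 kcal/mol in electronic energy, the formyl member one of 12.8 kcal/mol; the acetoxy member's reaction energy is the lower of the two, by 4.4 kcal/mol.

For the reaction energy in free energy the calculation returns -5.9 kcal/mol for the acetoxy member and -2.1 kcal/mol for the formyl member: the acetoxy member is lower in reaction energy by 3.8 kcal/mol.

On paper, the formyl member's reaction forwards and the acetoxy member's backwards add up to an exchange, whose energy is the formyl member's reaction energy less the acetoxy member's.

From electronic energy to free energy, -14.3 kcal/mol is the shift of the acetoxy member's reaction energy and -14.9 kcal/mol that of the formyl member's: the difference goes from +4.4 kcal/mol to +3.8 kcal/mol, a change of 0.6 kcal/mol.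

The count for this class covers 320 pairs built from 264 reactions: signs aside, the median is 14.8 kcal/mol for a reaction energy's shift and 0.3 kcal/mol for a difference's change, and 0.7 kcal/mol bounds the change in eight pairs out of ten; 192 pairs can be ranked in electronic energy, and in free energy the ranking is unchanged in 163, reversed in none and lost, as too close, in 29; this pair was itself counted.

If a further pair from the class is to be judged, the difference in electronic energy serves as the estimate in free energy, to within 0.7 kcal/mol eight times out of ten; the ranking is kept in 163 of 192 ranked pairs; the 0.3 kcal/mol of a difference compares with 14.8 kcal/mol for a reaction energy on its own: at least double; the counts compare one setting with the other and give no verdict on the harmonic treatment.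

For this pair the rule is off by 0.6 kcal/mol, a miss within the 0.7 kcal/mol that covers eight pairs in ten; the ranking is the same both times: the acetoxy member lies lower in electronic energy and in free energy.

How often such an estimate holds was counted on some computed cases of the class; for further cases it may hold less often.

B3LYP-D3(BJ)/def2-SVP puts the electronic reaction energies too high: on the same geometries ωB97M-V/def2-TZVP gives +4.3 kcal/mol for the acetoxy member and +7.5 kcal/mol for the formyl member.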